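`[Pd+:1](<-[P:5](C(C)(C)C)(c1ccccc1-c1ccccc1)C(C)(C)C)(<-[OH:2][B-:3]([c:6]1ccc(cc1)F)(O)O)[c:4]1coc(=O)c(c1)Cc1ccccc1>>[Pd:1](<-[OH:2][B:3](O)O)([c:6]1ccc(cc1)F)(<-[P:5](C(C)(C)C)(c1ccccc1-c1ccccc1)C(C)(C)C)[c:4]1cc(c(oc1)=O)Cc1ccccc1`

Pd1-C6 forms and C6-B3 breaks. What happens here is the transmetalation of an aryl boronate to palladium. At the start, palladium carries a pyranone ring through C4, a phosphine through P5 and a boronate through O2, and the pyranone ring bears a benzyl group. Boron holds O2, two further hydroxy groups and the fluoroaryl ring through C6. P5 belongs to biphenylyl di-tert-butylphosphine. In the end form, palladium holds the fluoroaryl ring through C6 beside C4, P5 and O2, and boron keeps its oxygens. OrbMol v2, a neural network potential, gave the numbers.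

The forecaster, seeing the drawing alone, read the start as a T-shaped palladium centre whose site opposite P5 is only partly protected. It reasoned that C6 is electron-rich, with boron carrying the formal negative charge, and that it should slide toward Pd1 with little reorganisation. The ring of Pd1, O2, B3 and C6 looked strained to it, yet it judged the metal strongly electrophilic, with the pyranone sharpening that and the para fluorine only slightly weakening the nucleophile. It pictured the tert-butyl groups crowding the arriving aryl ring, which would tilt across the coordination plane and bridge palladium and boron, and it settled on a moderate barrier. It placed the saddle point early to central, with the bond from C6 to boron stretched and the bond from palladium to C6 still above its final value. It called the step clearly downhill, as charge separation collapses and a strong bond from metal to aryl forms, though the new aryl opposite the phosphine and the poorer donor O2 should limit the gain.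

Numbers mean electronic energy, gas phase, with barriers from the starting form, where nothing else is named. The calculation finds a barrier of 11.6 kcal/mol in electronic energy. Only one starting conformer was followed. It also returns 10.7 kcal/mol as a free energy barrier after Grimme. The guess for the barrier, 13.0 kcal/mol, lay 1.4 kcal/mol too high. The step ends 3.9 kcal/mol below its start in electronic energy, and in free energy the end lies at -5.5 kcal/mol against the start. That leaves 15.5 kcal/mol in electronic energy for the reverse step. The guess for end minus start, -14.0 kcal/mol, lay 10.1 kcal/mol too low.

At the saddle point C6 stands opposite P5, and O2 opposite C4, and the angle P5-Pd1-C6 goes from 172° at the saddle point to 174° after the step. Pd1-C6 reads 2.14 Å at the saddle point, against 2.34 Å before the step and 2.02 Å after the step. For the forming bond the guess was 2.28 Å, 0.14 Å too long. C6-B3 is 1.65 Å before the step and 1.98 Å at the saddle point. The forecast of 1.85 Å for the breaking bond was 0.13 Å too short. B3-O2 moves from 1.55 Å through 1.47 Å at the saddle point to 1.39 Å, and Pd1-O2 goes from 2.12 Å before the step to 2.14 Å at the saddle point. No further arrangement of the groups round palladium was computed. Pd1-C4 is 1.98 Å before the step, 1.99 Å at the saddle point and 1.99 Å after the step. The potential's model is ωB97M-V/def2-TZVPD.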